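I start with what is drawn. The reactant is `CCN/C(O)=N/C`, with labels `C/[N:9]=[C:4](\O)[NH:2][CH2:7][CH3:1]`. N2 carries a hydrogen and an ethyl group, made of the methylene C7 and the methyl C1. N2 is joined to C4. C4 bears a hydroxyl group and is double-bonded to N9, which carries a methyl group of its own. The product is `C[N:9](/[C:4](O)=[NH+:2]\[CH2-:7])[CH3:1]`. There N9 holds two methyl groups, C7 is drawn with a negative formal charge, and N2 with a positive one.

What has to happen? C1-N9 forms. C7-C1 breaks. The methyl C1 leaves the ethyl end and lands on the imine nitrogen, inside one molecule.

Now the view from the structures alone. The forecaster pictured the methyl passing across with partial bonds on both sides. It reasoned that C7 would be left as a carbanion with only the neighbouring nitrogen for support. The forecaster judged N9 to be a poor partner, since its lone pair was mistakenly thought to be tied up with C4; in fact an imine nitrogen's lone pair lies in the plane, outside the π system, and is available. A costly step was expected, beyond ordinary thermal chemistry. The carbon-carbon bond should be stretched at the saddle point, and the new carbon-nitrogen bond should already be fairly well made. The forecaster also thought that the breaking bond would be the further along in bond order, since charge separation would come mainly from pulling the methyl off C7.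

I go to the saddle point itself. The optimised structure has 2.05 Å for C1-N9 and 2.56 Å for C7-C1 at the transition state. For reference, the ethyl group starts with a C7-C1 distance of 1.53 Å at the reactant end of the path. On the new bond: the blind forecast of 2.05 Å for C1-N9 at the transition state was exactly right, which counts as a hit. The forecast of 2.15 Å for C7-C1 was 0.41 Å too short.

How far has each bond come? A word on definitions: the charges are IAO charges and the bond orders are of Wiberg's kind, in the IAO basis, at B3LYP-D3(BJ)/def2-SVP. In these terms C1-N9 has covered 48% of the way to its product bond order at the transition state, and C7-C1 has covered 58% of the way to its product bond order. The blind forecast that C7-C1 would be further along than C1-N9 at the transition state has the numbers leaning in its favour: they put C7-C1 ahead, though not by enough on every measure for a firm call. As for where the structure lies along the path, the saddle point is central.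

Now the height. I fix the convention: what follows is electronic energy at M06-2X/def2-TZVP on geometries from B3LYP-D3(BJ)/def2-SVP in the gas phase wherever nothing else is named, with each barrier counted from the minimum at the reactant end of the path. The calculation gives a barrier of 99.9 kcal/mol in electronic energy above the minimum at the reactant end of the path at M06-2X/def2-TZVP//B3LYP-D3(BJ)/def2-SVP in the gas phase. The step ends with a 61.9 kcal/mol reaction energy in electronic energy between the minima at the two ends of the path at M06-2X/def2-TZVP//B3LYP-D3(BJ)/def2-SVP in the gas phase. For the climb, the blind forecast of 72.0 kcal/mol for the barrier in electronic energy above the minimum at the reactant end of the path at M06-2X/def2-TZVP//B3LYP-D3(BJ)/def2-SVP in the gas phase was 27.9 kcal/mol too low.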